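`COc1ccc([N-:6][N+:9]#[C:5]C)cc1.FC(F)(F)[N:7]=[CH2:4]`

Take the ring of five atoms in which the bonds change, C4, C5, N6, N7 and N9, and you can follow the whole step from it. Here is the step as drawn: `COc1ccc([N-:6][N+:9]#[C:5]C)cc1.FC(F)(F)[N:7]=[CH2:4]>>COc1ccc([N:6]2[N:9]=[C:5](C)[N:7](C(F)(F)F)[CH2:4]2)cc1`. The step drawn here, read from left to right, is a 1,3-dipolar cycloaddition of a nitrile imine to an imine. Partner A is `C[C:5]#[N+:9][N-:6]c1ccc(OC)cc1`, which bears C5, N6 and N9, and partner B is `[CH2:4]=[N:7]C(F)(F)F`, which bears C4 and N7.

Which bonds must form? Read from left to right and you find two new bonds, C5-N7 and N6-C4. C5-N9 is drawn triple on the left and double on the right, and N7-C4 drops to a single bond. What sits on these atoms? C5 carries a methyl group, N6 a benzene ring with a methoxy group, and N7 the trifluoromethyl group, while C4 is a methylene end.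

Two questions are open for you now. Which partner gives electrons to the other? And how far has each bond come at the transition state?

The charges are IAO charges and the bond orders are of Wiberg's kind, in the IAO basis, at B3LYP-D3(BJ)/def2-SVP. In the calculation, partner A has given up 0.18 e of charge at the transition state, and partner B has taken up 0.18 e of charge at the transition state. What about the frontier orbitals? The gap from the HOMO of partner A to the LUMO of partner B at B3LYP-D3(BJ)/def2-SVP, 3.4 eV, is smaller than the gap from the HOMO of partner B to the LUMO of partner A at B3LYP-D3(BJ)/def2-SVP, 7.5 eV.

Now look at the transition state itself. How long are the new bonds there? The optimised structure has lengths of 2.30 Å for C5-N7 and 2.19 Å for N6-C4 at the transition state. And the multiple bonds of the two partners? That structure holds C5-N9 with a bond order of 2.19 and N7-C4 with a bond order of 1.60. How far have the new bonds come? C5-N7 has covered 19% of the way to its product bond order, and N6-C4 has covered 30% of the way to its product bond order. The two forming bonds have made 25% of their change in bond order on average. Where on the path are you, then? This is an early transition state.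

How high is the climb? Energies are given in electronic energy at ωB97X-D/def2-TZVP//B3LYP-D3(BJ)/def2-SVP in the gas phase and a barrier is counted from the complex of the two partners, unless something else is named. The calculation gives a barrier that comes to 7.4 kcal/mol in electronic energy above the complex of the two partners at ωB97X-D/def2-TZVP//B3LYP-D3(BJ)/def2-SVP in the gas phase. And where does the step end? The computed path closes with a reaction energy of -55.2 kcal/mol in electronic energy between the minima at the two ends of the path at ωB97X-D/def2-TZVP//B3LYP-D3(BJ)/def2-SVP in the gas phase.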